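Which bonds are made and broken in `C1CC1[N+:5](=[CH2:6])[O-:9].O=C1OC[CH:3]=[CH:7]1>>O=C1OC[C@@H:3]2[O:9][N:5](C3CC3)[CH2:6][C@H:7]12`, and what stands at the atoms that react?

As drawn, from left to right, this step is a 1,3-dipolar cycloaddition of a nitrone to an alkene.

Two bonds form, C6-C7 and O9-C3, and no pair of atoms loses its connection. C6-N5 drops to a single bond, and C7-C3 drops to a single bond.

The nitrone is `C1CC1[N+:5](=[CH2:6])[O-:9]`, with the methylene end C6 double-bonded to N5. N5 bears the formal positive charge and a cyclopropyl ring, and O9 bears the formal negative charge. The three atoms of the dipole are C6, N5 and O9; its two ends, C6 and O9, take the new bonds, and N5 takes none.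

The alkene is `O=C1OC[CH:3]=[CH:7]1`, a lactone in a five-membered ring with its double bond between C7 and C3. C7 is the alkene carbon attached to the carbonyl carbon, and it takes the bond from C6. C3 is attached to the ring methylene, and it takes the bond from O9.

The product is `O=C1OC[C@@H:3]2[O:9][N:5](C3CC3)[CH2:6][C@H:7]12`, and it holds no formal charges. Its new five-membered ring runs through O9, N5, C6, C7 and C3, and it shares C7-C3 with the lactone ring. C6 is now a ring methylene with single bonds to N5 and C7, and O9 is a ring oxygen between N5 and C3. C3 and C7 are drawn as stereocentres.

Everything here is at B3LYP-D3(BJ)/def2-SVP in the gas phase, the geometries and harmonic frequencies too; a reaction energy here is the product side's energy less the reactant side's, taken between the separate, relaxed molecules of the two sides; in this class two molecules become one.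

The electronic reaction energy of this step, -31.0 kcal/mol, becomes -27.0 kcal/mol with zero-point energy: the correction amounts to +4.0 kcal/mol.

The correction is a change in zero-point energy, the energy that every vibration keeps even at absolute zero: two molecules end as one, so free motion has turned into further vibrations, and the product side holds more zero-point energy.

Class aside, over 22,029 computed steps in which two molecules become one, none larger than 28 non-hydrogen atoms, the middle one of the corrections is +4.5 kcal/mol; four in five stay between +3.4 kcal/mol and +5.6 kcal/mol; for a similar step of a class not counted here: add 4.5 kcal/mol to its electronic reaction energy; margin 1.1 kcal/mol. That margin comes from the classes counted, most of them cycloadditions, and holds less often outside them.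

Within the class, over 494 counted steps, the correction has its median at +4.2 kcal/mol; +3.6 kcal/mol to +4.7 kcal/mol holds four of five; this step lies inside that range.

Knowing the class sharpens the estimate: add 4.2 kcal/mol to the electronic reaction energy of a further step to reach the one with zero-point energy, margin 0.6 kcal/mol, as far as that range reaches from the median; a margin here is on the correction alone, not on the reaction energy's own accuracy.

Worked on this step, the rule by the count of molecules gives -26.5 kcal/mol; computed: -27.0 kcal/mol; 0.5 kcal/mol apart, inside the count's margin of 1.1 kcal/mol.

The class's rule yields -31.0 kcal/mol plus 4.2 kcal/mol, that is -26.8 kcal/mol, and leaves 0.2 kcal/mol to the computed -27.0 kcal/mol: inside the class's margin of 0.6 kcal/mol; of the two the class's rule lands nearer.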